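`CC(C)/[CH:3]=[S+:5]/[O-:9].C1COC(C[C:7]#[CH:6])O1`

The ring in which the bonds change has five atoms: C3, S5 and O9 from one molecule, C6 and C7 from the other, as drawn in `CC(C)/[CH:3]=[S+:5]/[O-:9].C1COC(C[C:7]#[CH:6])O1>>CC(C)[C@@H:3]1[S:5][O:9][C:7](CC2OCCO2)=[CH:6]1`. The sulfur-bearing molecule is a three-atom chain with an isopropyl group at one end: C3 bears that group and one hydrogen and is doubly bonded to S5, which carries a positive charge, and S5 is singly bonded to O9, which carries a negative charge. The other molecule ends in a carbon-carbon triple bond: C6 bears one hydrogen, and C7 bears a methylene group. That methylene group leads to a saturated ring of five atoms, two of them oxygens, and it is attached at the carbon between those oxygens. In the reaction, C3-C6 forms at one end of the chain and O9-C7 forms at the other. C3-S5 drops to a single bond, and the triple bond C6-C7 drops to a double bond. The product is a neutral ring of five atoms in which sulfur and oxygen stand side by side; C3 now bears C6 and S5 along with its isopropyl group and hydrogen, and C7 bears O9 and the methylene group. We have computed 35 reactions of this reaction's class ourselves and counted them into a card (the numbers of one class's reactions, counted together); as drawn, each of them is a 1,3-dipolar cycloaddition of a sulfine (a thiocarbonyl oxide) to an alkyne; without exception they pair a thiocarbonyl S-oxide with a terminal alkyne; of each the card counts the path that bonds the substituted carbon of the alkyne to the oxygen end of the dipole. The setting: electronic energy, ωB97M-V/def2-TZVP//B3LYP-D3(BJ)/def2-SVP, the gas phase; a barrier is measured from the separated molecules. Eight of ten barriers of the card lie between 18.5 kcal/mol and 23.1 kcal/mol; the median is 20.0 kcal/mol. Tried on its own members, each left out in turn, the median of the others misses the calculated barrier by 1.4 kcal/mol on the mean; 66% of these estimates lie within two kcal/mol. Left out in its turn, this reaction is given 20.0 kcal/mol. For this reaction the calculation gives a barrier of 19.9 kcal/mol. Held against the range that eight in ten of the card's barriers fill, this barrier lies inside it. At 0.1 kcal/mol too high, the estimate's miss is smaller than the card's mean error of 1.4 kcal/mol. At the saddle point, C3-C6: between 2.11 Å and 2.25 Å in eight of ten of the card's reactions, 2.15 Å by the card's estimate, 2.12 Å in the calculation; O9-C7: between 2.08 Å and 2.35 Å in eight of ten of the card's reactions, 2.25 Å by the card's estimate, 2.35 Å in the calculation.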